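The bonds that have to be made and broken are read from the reaction as drawn, `FC(F)(F)[C:8]1=[C:10](Oc2ccccc2)[C:5](=[O:1])[C:7](=[O:9])[O:4]1>>[O+:9]#[C-:7].FC(F)(F)[C:8](=[O:4])[C:10](Oc1ccccc1)=[C:5]=[O:1]`: O4-C7 and C7-C5 break. As drawn, from left to right, this step is a loss of carbon monoxide from a furan-2,3-dione to an alpha-oxoketene. Every bond of the products joins atoms that are already neighbours in the reactant. The reactant `[O:9]=[C:7]1[O:4][C:8](C(F)(F)F)=[C:10](Oc2ccccc2)[C:5]1=[O:1]` is a single five-membered ring of four carbons and one oxygen, with the ring sequence O4, C7, C5, C10, C8. C7 carries O9 by a double bond and is bonded to the ring oxygen O4, an ester linkage inside the ring. C5 carries O1 by a double bond and stands next to C7, giving two adjacent carbonyl groups. C8 and C10 share the carbon-carbon double bond of the ring. C8 bears a trifluoromethyl group, and C10 bears a phenoxy group, whose oxygen joins C10 to an unsubstituted phenyl ring. C7 leaves the ring with O9 as the diatomic product `[C-:7]#[O+:9]`, drawn with a positive charge on O9 and a negative charge on C7. C7-O9 is drawn double in the reactant and triple in this product. The other product `[O:1]=[C:5]=[C:10](Oc1ccccc1)[C:8](=[O:4])C(F)(F)F` is an open chain. In it, O4 is bonded to C8 alone, and O4-C8 rises to a double bond. C8 is now a ketone carbon carrying the trifluoromethyl group. C10-C8 drops to a single bond, and C5-C10 rises to a double bond. C5 has two double bonds in this product, one to C10 and one to O1. C10 has three neighbours: C5, C8 and the phenoxy oxygen. Electronic energies in the gas phase are used throughout; both levels are run on one set of geometries, from B3LYP-D3(BJ)/def2-SVP; reaction energies are differences between the separate, relaxed molecules of the two sides. The reaction energy of this step is 20.4 kcal/mol at B3LYP/def2-SVP, 22.9 kcal/mol at B3LYP-D3(BJ)/def2-SVP, a shift of +2.5 kcal/mol. Over 350 counted steps of this class, the shift has its median at +3.0 kcal/mol; +2.6 kcal/mol to +3.2 kcal/mol holds eight of ten; this step, one of those counted, lies under that span. Given a further step of the class, the estimate of the reaction energy at B3LYP-D3(BJ)/def2-SVP is the value at B3LYP/def2-SVP plus 3.0 kcal/mol, with a margin of 0.4 kcal/mol, that span's farthest reach from its median; it is the shift's spread that the margin measures: how near either level comes to the true value is another matter. This step by the rule: 20.4 kcal/mol plus 3.0 kcal/mol comes to 23.4 kcal/mol; the calculation at B3LYP-D3(BJ)/def2-SVP has 22.9 kcal/mol; 0.5 kcal/mol apart, outside the margin. This step's reaction energy is better taken from ωB97M-V/def2-TZVP, which on the same geometries gives +15.9 kcal/mol.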